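Here is all the forecaster saw: `C1C[C@]2(C)[C@H]3C[C@H]([C@@]([C@@H]1C3)(C)NC(=O)C)[C@H](C)[N:8]2CCC[CH2:1][Br:9]>>C1C[N+:8]2([CH2:1]C1)[C@@]1(C)[C@H]3C[C@@H]([C@@H]2C)[C@](C)([C@H](C3)CC1)NC(C)=O.[Br-:9]`. As drawn, the step is a displacement of bromide by an amine of the same chain, which closes a ring. The bond N8-C1 forms and the bond C1-Br9 breaks. The product carries a new five-membered ring around a positively charged nitrogen, with bromide as the second product.

What has to be paid for in such a step? The forecaster reasoned that the main cost would be separating charge from a neutral molecule. It expected the short chain to reach C1 easily, and it expected a slightly bent approach to offset part of that advantage. N8 was thought to be a good nucleophile. The forecaster argued that a fourth bond on a nitrogen held in a rigid cage should add a cost of its own. And what should the transition state look like? The forecaster concluded that it should be late and charge-separated. The carbon-bromine bond should be stretched well beyond its normal length, and the forming nitrogen-carbon bond should be fairly advanced. From this balance the forecaster inferred one figure for the barrier and one length for each of the two bonds.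

Before any figure can be weighed, its origin has to be known. Behind both energies and geometries stands OrbMol v2, a neural network potential. The zero is the minimum at the start of the path, in gas-phase electronic energy, if nothing else is said.

How high is the climb, then? In the calculation the ring closure faces a 27.5 kcal/mol barrier. The blind guess of 21.0 kcal/mol for the barrier lies 6.5 kcal/mol under the calculated value. The path began from one initial conformer.

What separates the two sides in energy? Reactant and products stand apart by a reaction energy that comes to 11.4 kcal/mol between the path's two minima, where the products lie together as an ion pair.

That leaves the bonds, and here a measure must be agreed on before anything is compared. The Wiberg bond orders were computed with GFN2-xTB. The saddle point carries an N8-C1 bond order of 0.38 at the saddle beside a C1-Br9 bond order of 0.50.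

Those two values say nothing about distance, so the lengths must be asked for separately. What are they for C1-Br9, the bond lost in the product? The optimised structures give C1-Br9 measuring 1.95 Å at the start of the path and a C1-Br9 distance of 2.53 Å in the transition structure. The guess of 2.50 Å for C1-Br9 is 0.03 Å shorter than the calculated value.

And for N8-C1, the new bond? Here the calculation finds N8-C1 of length 1.52 Å in the path's last minimum and an N8-C1 distance of 2.01 Å at the transition state. The forecast of 2.05 Å for N8-C1 is 0.04 Å longer than the calculated value. The potential imitates ωB97M-V/def2-TZVPD. The uphill reaction energy belongs to the gas phase. A polar solvent stabilises the ammonium and bromide ions, and there such a ring closure runs downhill.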